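In `C[SiH:4](C)[C@@H:5]1[CH:8]=[CH:7][CH:1]=[C:2]1Cl>>C[SiH:4](C)[C@H:8]1[CH:5]=[C:2](Cl)[CH:1]=[CH:7]1`, the bond to make is Si4-C8 and the bond to break is Si4-C5. The step drawn here, read from left to right, is a [1,5]-sigmatropic shift of a silyl group around a cyclopentadiene ring.

The starting molecule is a cyclopentadiene: a ring of five carbons with two carbon-carbon double bonds and one saturated ring carbon. That saturated carbon is C5. It carries one hydrogen and the silyl group, and in the ring it is joined to C8 and to C2. The silicon, Si4, carries two methyl groups and one hydrogen of its own, and all three stay on it in this step. The double bonds of the reactant are C8-C7 and C1-C2, and the single bond C7-C1 links them. Chlorine sits on C2, next to the carbon that holds silicon, while C8, C7 and C1 each carry one hydrogen. The silyl group leaves C5 and lands on C8, the ring neighbour of C5 that carries hydrogen and no chlorine. The double bonds shift in the same step: C5-C2 rises to a double bond and C7-C1 rises to a double bond, while C8-C7 drops to a single bond and C1-C2 drops to a single bond. The product, `C[SiH:4](C)[C@@H:8]1[CH:7]=[CH:1][C:2](Cl)=[CH:5]1`, is again a cyclopentadiene. Its saturated carbon is now C8, which bears the silyl group and a hydrogen, and C5, with its hydrogen, is now double-bonded to C2, which keeps the chlorine.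

Geometries from B3LYP-D3(BJ)/def2-SVP; on them electronic energies in the gas phase, barriers from the reactant at its lowest located minimum. This step's barrier is 12.7 kcal/mol at M06-2X/def2-TZVP and 13.6 kcal/mol at ωB97M-V/def2-TZVP: it moves by +0.9 kcal/mol. Over 212 steps of the class, computed alike, that change has a median of +1.0 kcal/mol; its middle eight tenths run from +0.7 kcal/mol to +1.1 kcal/mol: this step lies inside that span. For a next step of this class computed alike: add the class's median to the barrier at M06-2X/def2-TZVP and allow for 0.3 kcal/mol: so near the sum came to the barrier at ωB97M-V/def2-TZVP in eight of ten or more of these steps. Tried on this step: 13.7 kcal/mol expected, 13.6 kcal/mol found at ωB97M-V/def2-TZVP: off by 0.1 kcal/mol, inside the allowance.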